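Study note on one step, drawn with its labels: `C[C:9](C)([OH:4])[C@H:2](N)[CH2:8]N>>C[C:9](C)([CH2:8]N)[C@@H:2](N)[OH:4]`.

The forecaster thought of a single exchange across the skeleton, with the aminomethyl group and the hydroxyl group trading places and no intermediate on the way.

Reading the drawing for myself: C2 carries the amino group, a hydrogen and C8, the carbon of the aminomethyl group, while C9 carries two methyl groups and O4. On the product side, C8 sits on C9, and C2 carries both the amino group and the hydroxyl group. So C2-C8 and C9-O4 break, and C9-C8 and C2-O4 form. That makes two bonds broken and two bonds made in one step, and the skeleton link joining C2 to C9 stays in place.

The forecaster reasoned that nothing would ionize and that no acid would assist. It reasoned that no leaving group would depart either. It argued that the cost of stretching a carbon-carbon bond and a carbon-oxygen bond would have to be paid before the new bonds form. The methyl groups and the amino group were expected to offer weak help at best. The forecaster concluded that this stretching cost would fix the barrier. It judged the two ends of the path to be close in energy. From that it expected a central transition state, with both migrating groups bridging the two carbons. It pictured C8 roughly equidistant from C2 and C9, with each distance well beyond a normal single bond and short of full separation.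

Geometry next, beginning with the carbon that migrates. The optimised structures have C2-C8 measuring 1.54 Å at the reactant end of the path and C2-C8 measuring 2.32 Å at the transition state. The forecast of 2.15 Å for C2-C8 was 0.17 Å too short.

Now the bond that C8 makes at its new home. The computed path has C9-C8 measuring 1.56 Å at the product end of the path and C9-C8 measuring 2.30 Å at the transition state. For this contact, the forecast of 2.15 Å for C9-C8 was 0.15 Å too short, which counts as a hit.

The reacting atoms form a ring of four atoms at the transition state, and O4 is the remaining corner to look at. Around that oxygen the calculation has C9-O4 measuring 2.15 Å and C2-O4 measuring 2.32 Å.

How high does this structure lie? The level is ωB97M-V/def2-TZVP//B3LYP-D3(BJ)/def2-SVP in the gas phase and the energies are given in electronic energy, unless something else is named; a barrier is counted from the minimum at the reactant end of the path. The two ends of the path are separated by a reaction energy in electronic energy between the minima at the two ends of the path at ωB97M-V/def2-TZVP//B3LYP-D3(BJ)/def2-SVP in the gas phase that comes to -4.6 kcal/mol. At this level the step is more downhill than the forecaster's guess of two ends close in energy. Then the climb itself. Keeping the structures of the saddle point and of the minima on both sides as B3LYP-D3(BJ)/def2-SVP gave them, the barrier in electronic energy above the minimum at the reactant end of the path in the gas phase is 89.5 kcal/mol at B3LYP-D3(BJ)/def2-SVP, 96.0 kcal/mol at M06-2X/def2-TZVP and 94.9 kcal/mol at ωB97M-V/def2-TZVP. The blind forecast of 55.0 kcal/mol for the barrier in electronic energy above the minimum at the reactant end of the path at ωB97M-V/def2-TZVP//B3LYP-D3(BJ)/def2-SVP in the gas phase was 39.9 kcal/mol too low.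

Last question: what state are the four bonds in at the top? The charges are IAO charges and the bond orders are of Wiberg's kind, in the IAO basis, at B3LYP-D3(BJ)/def2-SVP. The breaking pair has a bond order of 0.22 for C2-C8 at the transition state and a bond order of 0.22 for C9-O4. The forming pair has a bond order of 0.29 for C9-C8 and a bond order of 0.12 for C2-O4. On the charge side, the oxygen shows a charge of -0.55 e on O4 at the reactant end of the path and a charge of -0.86 e on O4 at the transition state. The migrating carbon shows a charge of -0.13 e on C8 at the reactant end of the path and a charge of -0.25 e on C8 at the transition state. In terms of progress, C2-C8 has covered 78% of the way to its product bond order, and C9-O4 has covered 79% of the way to its product bond order. For the forming pair, C9-C8 has covered 31% of the way to its product bond order, and C2-O4 has covered 11% of the way to its product bond order. Along the reaction coordinate, along the path C2-C8 changes before C9-C8, and along the path C2-O4 lags behind C9-O4. Over the whole set, the four forming and breaking bonds have made 50% of their change in bond order on average at the transition state, and the calculation assigns a synchronicity of 0.61 at the transition state. The blind forecast that the transition state would be central holds: the saddle point is central.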